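What exactly is "the barrier" of this step, when one saddle point seems to come with several numbers?

Start with the bonds. In `F/[CH:2]=[CH:7]/[CH:4]=[CH2:6].C1CC([CH:8]=[O:9])C1>>F[C@H:2]1[CH:7]=[CH:4][CH2:6][C@H:8](C2CCC2)[O:9]1`, C6-C8 and C2-O9 form. C8-O9, C7-C2 and C6-C4 each drop to a single bond, and C4-C7 rises to a double bond. The step drawn here, read from left to right, is a hetero-Diels-Alder reaction of a diene with a heterodienophile. Now read the structures: C2 carries the fluorine, C6 is the methylene end and C8 carries the cyclobutyl group, so the product is a six-membered ring of C2, C7, C4, C6, C8 and O9. At the transition state the reacting atoms form a ring of six atoms, and the arrangement is exo.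

So the questions are plain. How high does the saddle point stand? Above which starting structure? And how much does the number move when the method changes while the structures stay as they are?

Let us fix the footing before any number. Unless something else is named, an energy here is an electronic energy at ωB97M-V/def2-TZVP on geometries from B3LYP-D3(BJ)/def2-SVP in the gas phase and a barrier is counted from the separated molecules. With that convention, the calculation assigns the step a 22.8 kcal/mol barrier at ωB97M-V/def2-TZVP//B3LYP-D3(BJ)/def2-SVP in the gas phase, in electronic energy, above the separated molecules. That is one answer to your question, and the others stand beside it.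

Now the starting point. The two molecules apart are one zero. The next reading of the same saddle point is a 24.9 kcal/mol barrier at ωB97M-V/def2-TZVP//B3LYP-D3(BJ)/def2-SVP in the gas phase, in electronic energy, above the complex of the two partners. The pair of zeros appears again at the level that supplied the geometries. Counted from the complex of the two partners the barrier in electronic energy at B3LYP-D3(BJ)/def2-SVP in the gas phase is 3.8 kcal/mol higher than counted from the separated molecules. Keep basis-set superposition in mind: with a double-zeta basis, partners that sit close use each other's basis functions, so the complex and the saddle point both come out a few kcal/mol too low relative to the separated molecules.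

Now turn to the method. Level after level on the same structures (the saddle point and the minima on both sides, from B3LYP-D3(BJ)/def2-SVP), the barrier in electronic energy above the separated molecules in the gas phase reads 18.0 kcal/mol at B3LYP-D3(BJ)/def2-SVP, 21.7 kcal/mol at B3LYP-D3(BJ)/def2-TZVP, 22.5 kcal/mol at M06-2X/def2-TZVP, 18.5 kcal/mol at PBE0-D3(BJ)/def2-TZVP and 22.8 kcal/mol at ωB97M-V/def2-TZVP. Each shift can also be read on its own. Going from B3LYP-D3(BJ)/def2-SVP to B3LYP-D3(BJ)/def2-TZVP//B3LYP-D3(BJ)/def2-SVP, in electronic energy in the gas phase, raises the barrier, counted from the separated molecules, by 3.7 kcal/mol. Likewise, going from B3LYP-D3(BJ)/def2-SVP to M06-2X/def2-TZVP//B3LYP-D3(BJ)/def2-SVP, in electronic energy in the gas phase, raises the barrier, counted from the separated molecules, by 4.5 kcal/mol. In the last pairing, going from B3LYP-D3(BJ)/def2-SVP to PBE0-D3(BJ)/def2-TZVP//B3LYP-D3(BJ)/def2-SVP, in electronic energy in the gas phase, moves the barrier, counted from the separated molecules, by 0.5 kcal/mol: the two values count as about the same.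

Finally, where does the step lead? It ends with a reaction energy of -35.1 kcal/mol at ωB97M-V/def2-TZVP//B3LYP-D3(BJ)/def2-SVP in the gas phase, in electronic energy, between the minima at the two ends of the path. The other reading is a reaction energy of -31.4 kcal/mol at B3LYP-D3(BJ)/def2-SVP in the gas phase, in electronic energy, between the minima at the two ends of the path.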